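We begin with what is on the board: `CC(=O)OC[N+:4]([BH3-:6])=[C:7](C)C>>CC(=O)OC[N:4]([BH2:6])[CH:7](C)C`. On the left, N4 carries B6, a double bond to C7, and a methylene group bound to the oxygen of an acetate. C7 carries two methyl groups, and B6 carries H6 and two other hydrogens. N4 has a formal plus charge and B6 a formal minus charge; the right side shows neither. Reading across, H6-C7 forms, B6-H6 breaks and C7-N4 drops to a single bond. As drawn, from left to right, this step is a hydride shift from boron to carbon in the Lewis adduct of a borane and an imine. The step starts from the Lewis adduct of the borane and the imine, and the B-N bond stays; the saddle point and the path are computed here for that adduct alone, in the gas phase.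

Let us put the open questions on the board. How high is the saddle point on the way from one minimum to the other? What does the step come to from end to end? And how far do those numbers differ from level to level?

We have one set of structures: the saddle point and the minima on both sides were optimised at B3LYP-D3(BJ)/def2-SVP, and every other level we take up is a single point on those structures. The level is B3LYP-D3(BJ)/def2-SVP in the gas phase, the energies are given in electronic energy and a barrier is counted from the reactant at its lowest located minimum, unless something else is named. Here the calculation gives a barrier of 25.3 kcal/mol in electronic energy above the reactant at its lowest located minimum at B3LYP-D3(BJ)/def2-SVP in the gas phase. From end to end, we write down a -25.2 kcal/mol reaction energy in electronic energy between the reactant and the product, each at its lowest located minimum at B3LYP-D3(BJ)/def2-SVP in the gas phase.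

We start by keeping the functional and changing the basis set, and the board now has a barrier of 24.6 kcal/mol in electronic energy above the reactant at its lowest located minimum at B3LYP-D3(BJ)/def2-TZVP//B3LYP-D3(BJ)/def2-SVP in the gas phase. Beside it we write a -24.4 kcal/mol reaction energy in electronic energy between the reactant and the product, each at its lowest located minimum at B3LYP-D3(BJ)/def2-TZVP//B3LYP-D3(BJ)/def2-SVP in the gas phase. Set against B3LYP-D3(BJ)/def2-SVP, B3LYP-D3(BJ)/def2-TZVP//B3LYP-D3(BJ)/def2-SVP moves the barrier, counted from the reactant at its lowest located minimum, by 0.7 kcal/mol: the two values count as about the same; both barriers are in electronic energy in the gas phase.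

Now we change the functional and take two basis sets in turn. With the first of them, the saddle point stands at a barrier of 24.6 kcal/mol in electronic energy above the reactant at its lowest located minimum at M06-2X/6-31G(d)//B3LYP-D3(BJ)/def2-SVP in the gas phase. The end points of the step are separated by a -26.6 kcal/mol reaction energy in electronic energy between the reactant and the product, each at its lowest located minimum at M06-2X/6-31G(d)//B3LYP-D3(BJ)/def2-SVP in the gas phase. Set against B3LYP-D3(BJ)/def2-SVP, M06-2X/6-31G(d)//B3LYP-D3(BJ)/def2-SVP moves the barrier, counted from the reactant at its lowest located minimum, by 0.7 kcal/mol: the two values count as about the same; both barriers are in electronic energy in the gas phase.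

With the second basis set, the calculation has a barrier of 23.9 kcal/mol in electronic energy above the reactant at its lowest located minimum at M06-2X/def2-TZVP//B3LYP-D3(BJ)/def2-SVP in the gas phase. The same two minima give a -26.4 kcal/mol reaction energy in electronic energy between the reactant and the product, each at its lowest located minimum at M06-2X/def2-TZVP//B3LYP-D3(BJ)/def2-SVP in the gas phase. Set against B3LYP-D3(BJ)/def2-SVP, M06-2X/def2-TZVP//B3LYP-D3(BJ)/def2-SVP lowers the barrier, counted from the reactant at its lowest located minimum, by 1.4 kcal/mol; both barriers are in electronic energy in the gas phase.

Two functionals remain, each with the basis set of the optimisation. We take the first and note a barrier of 23.9 kcal/mol in electronic energy above the reactant at its lowest located minimum at PBE0-D3(BJ)/def2-SVP//B3LYP-D3(BJ)/def2-SVP in the gas phase. Next to it goes a -25.0 kcal/mol reaction energy in electronic energy between the reactant and the product, each at its lowest located minimum at PBE0-D3(BJ)/def2-SVP//B3LYP-D3(BJ)/def2-SVP in the gas phase. Set against B3LYP-D3(BJ)/def2-SVP, PBE0-D3(BJ)/def2-SVP//B3LYP-D3(BJ)/def2-SVP lowers the barrier, counted from the reactant at its lowest located minimum, by 1.4 kcal/mol; both barriers are in electronic energy in the gas phase.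

The last of them brings a barrier of 24.8 kcal/mol in electronic energy above the reactant at its lowest located minimum at ωB97X-D/def2-SVP//B3LYP-D3(BJ)/def2-SVP in the gas phase. For the two end points, we have a -27.3 kcal/mol reaction energy in electronic energy between the reactant and the product, each at its lowest located minimum at ωB97X-D/def2-SVP//B3LYP-D3(BJ)/def2-SVP in the gas phase. Set against B3LYP-D3(BJ)/def2-SVP, ωB97X-D/def2-SVP//B3LYP-D3(BJ)/def2-SVP moves the barrier, counted from the reactant at its lowest located minimum, by 0.5 kcal/mol: the two values count as about the same; both barriers are in electronic energy in the gas phase.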